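Student: How high is the barrier of this step, and how far does the number differ from one level of theory to the next?

Tutor: Let us begin with the drawing and leave the energies for a moment. `CCOC(=O)/[CH:1]=[CH:9]/[CH2:6][O:7][C:4](SC)=[S:8]>>CCOC(=O)[C@@H:1]([CH:9]=[CH2:6])[S:8][C:4](SC)=[O:7]` On the left, C1 carries the ester group and is double-bonded to C9. C9 is joined to the methylene carbon C6, and C6 carries O7. O7 sits on C4, and C4 also bears the methylsulfanyl group and a double bond to S8. On the right, C1 still carries the ester group and now carries S8 as well, while C9 and C6 make up a terminal vinyl group. Read across the arrow, S8-C1 forms and O7-C6 breaks. C4-O7 rises to a double bond and S8-C4 drops to a single bond. C6-C9 rises to a double bond and C9-C1 drops to a single bond. The step drawn here, read from left to right, is a [3,3] rearrangement of an O-allylic thiono compound to the S-allylic thiolo compound, drawn as one step.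

The saddle point and the minima on both sides were optimised at B3LYP-D3(BJ)/def2-SVP, and every other level here is a single point on those geometries. At the saddle point the reacting atoms form a ring of six atoms, in a chair shape. So two questions are open. How high is the barrier at the level of the geometry? And how far does the number differ at each other level?

Unless the sentence names something else, read every energy as electronic energy at B3LYP-D3(BJ)/def2-SVP in the gas phase and every barrier as measured from the reactant at its lowest located minimum. In the calculation, the climb comes out as a 26.5 kcal/mol barrier above the reactant at its lowest located minimum, in electronic energy at B3LYP-D3(BJ)/def2-SVP in the gas phase. Beside it stands a -8.0 kcal/mol reaction energy between the reactant and the product, each at its lowest located minimum, in electronic energy at B3LYP-D3(BJ)/def2-SVP in the gas phase.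

Take the other levels in the order their names suggest: one functional after another on one basis set, then one basis set after another. Keep the basis set of the geometry's level and change the functional. The first single point yields a 30.4 kcal/mol barrier above the reactant at its lowest located minimum, in electronic energy at PBE0-D3(BJ)/def2-SVP//B3LYP-D3(BJ)/def2-SVP in the gas phase. With it comes a -7.6 kcal/mol reaction energy between the reactant and the product, each at its lowest located minimum, in electronic energy at PBE0-D3(BJ)/def2-SVP//B3LYP-D3(BJ)/def2-SVP in the gas phase. In electronic energy in the gas phase, the change from B3LYP-D3(BJ)/def2-SVP to PBE0-D3(BJ)/def2-SVP//B3LYP-D3(BJ)/def2-SVP raises the barrier, counted from the reactant at its lowest located minimum, by 3.9 kcal/mol.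

A further functional on that basis set brings a 34.9 kcal/mol barrier above the reactant at its lowest located minimum, in electronic energy at ωB97X-D/def2-SVP//B3LYP-D3(BJ)/def2-SVP in the gas phase. Next to it stands a -7.1 kcal/mol reaction energy between the reactant and the product, each at its lowest located minimum, in electronic energy at ωB97X-D/def2-SVP//B3LYP-D3(BJ)/def2-SVP in the gas phase. In electronic energy in the gas phase, the change from B3LYP-D3(BJ)/def2-SVP to ωB97X-D/def2-SVP//B3LYP-D3(BJ)/def2-SVP raises the barrier, counted from the reactant at its lowest located minimum, by 8.4 kcal/mol.

Now keep that functional and change the basis set. This single point yields a 32.5 kcal/mol barrier above the reactant at its lowest located minimum, in electronic energy at ωB97X-D/6-311+G(d,p)//B3LYP-D3(BJ)/def2-SVP in the gas phase. With it comes a -8.5 kcal/mol reaction energy between the reactant and the product, each at its lowest located minimum, in electronic energy at ωB97X-D/6-311+G(d,p)//B3LYP-D3(BJ)/def2-SVP in the gas phase. In electronic energy in the gas phase, the change from B3LYP-D3(BJ)/def2-SVP to ωB97X-D/6-311+G(d,p)//B3LYP-D3(BJ)/def2-SVP raises the barrier, counted from the reactant at its lowest located minimum, by 6.0 kcal/mol.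

One level remains, a different functional on that same basis set. Its single point brings a 32.5 kcal/mol barrier above the reactant at its lowest located minimum, in electronic energy at M06-2X/6-311+G(d,p)//B3LYP-D3(BJ)/def2-SVP in the gas phase. Beside it stands a -8.0 kcal/mol reaction energy between the reactant and the product, each at its lowest located minimum, in electronic energy at M06-2X/6-311+G(d,p)//B3LYP-D3(BJ)/def2-SVP in the gas phase. In electronic energy in the gas phase, the change from B3LYP-D3(BJ)/def2-SVP to M06-2X/6-311+G(d,p)//B3LYP-D3(BJ)/def2-SVP raises the barrier, counted from the reactant at its lowest located minimum, by 6.0 kcal/mol.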